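What is the barrier of the step `O=C1CC[N+:4](=[CH2:9])[N-:2]1.Brc1ccc(C[C:1]#[CH:7])cc1>>O=C1CC[N:4]2[CH2:9][CH:7]=[C:1](Cc3ccc(Br)cc3)[N:2]12`, and how many different numbers can carry that name for one saddle point?

The bonds to make are C9-C7 and N2-C1. Two bonds form, and no bond breaks outright. In the drawing of the left-hand ring, N4 carries the positive formal charge and is double-bonded to the methylene carbon C9, while N2 carries the negative one. On the alkyne, C7 bears a hydrogen and C1 bears the methylene link to the bromophenyl ring. C9-N4 drops to a single bond, and the triple bond C7-C1 becomes a double bond. Both formal charges are gone in the product, which has two five-membered rings sharing the nitrogen-nitrogen bond.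

The step drawn here, read from left to right, is a 1,3-dipolar cycloaddition of an azomethine imine to an alkyne.

Two questions are open. How high is the saddle point between these two ends? And does that height stay one number when the kind of energy changes?

For the energies, the level is ωB97M-V/def2-TZVP//B3LYP-D3(BJ)/def2-SVP in the gas phase, the energies are given in electronic energy and a barrier is counted from the separated molecules, unless something else is named. The calculation finds a 6.1 kcal/mol barrier in electronic energy above the separated molecules at ωB97M-V/def2-TZVP//B3LYP-D3(BJ)/def2-SVP in the gas phase. Each value from here on belongs to this one saddle point and these same structures, and the kind of energy is what changes from one to the next.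

Zero-point energy is the next term on the ladder. With it, the step has a 7.4 kcal/mol barrier in electronic energy with zero-point energy above the separated molecules at ωB97M-V/def2-TZVP//B3LYP-D3(BJ)/def2-SVP in the gas phase.

Enthalpy comes next, and the step then shows a 6.8 kcal/mol barrier in enthalpy above the separated molecules at ωB97M-V/def2-TZVP//B3LYP-D3(BJ)/def2-SVP in the gas phase. Set against the bare barrier, at B3LYP-D3(BJ)/def2-SVP in the gas phase, enthalpy in place of electronic energy moves the barrier, counted from the separated molecules, by 0.7 kcal/mol: the two values count as about the same.

The quantity of activation that enters the rate constant in transition-state theory is the difference between the transition state and the reactants in their standard state, thermal terms included.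

The harmonic treatment of all modes brings a 21.6 kcal/mol barrier in free energy (harmonic, 1 atm) above the separated molecules at ωB97M-V/def2-TZVP//B3LYP-D3(BJ)/def2-SVP in the gas phase. The low modes are the next choice, and handled after Grimme they bring a 22.0 kcal/mol barrier in free energy (low modes after Grimme, 1 atm) above the separated molecules at ωB97M-V/def2-TZVP//B3LYP-D3(BJ)/def2-SVP in the gas phase.

The standard state is the last choice on this ladder. Harmonic modes then yield a 19.7 kcal/mol barrier in free energy (harmonic, 1 M) above the separated molecules at ωB97M-V/def2-TZVP//B3LYP-D3(BJ)/def2-SVP in the gas phase. The Grimme treatment yields a 20.1 kcal/mol barrier in free energy (low modes after Grimme, 1 M) above the separated molecules at ωB97M-V/def2-TZVP//B3LYP-D3(BJ)/def2-SVP in the gas phase.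

Where does the step lead? The path ends in the bicyclic product `O=C1CCN2CC=C(Cc3ccc(Br)cc3)N12`. The step shows a reaction energy that comes to -49.4 kcal/mol in electronic energy between the minima at the two ends of the path at B3LYP-D3(BJ)/def2-SVP in the gas phase. It has a reaction energy that comes to -48.6 kcal/mol in electronic energy between the minima at the two ends of the path at ωB97M-V/def2-TZVP//B3LYP-D3(BJ)/def2-SVP in the gas phase.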